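Let us start with what is drawn on the board. One partner is methanol, `[OH:5][CH3:7]`: the carbon C7 carries the hydrogen H7 and the oxygen O5, and O5 carries the hydrogen H5. The other partner is `C[C:6](C)=[CH:3]N`: a carbon-carbon double bond in which C6 bears two methyl groups and C3 bears the amino group and one hydrogen. The products are `[CH2:7]=[O:5]` and `C[CH:6](C)[CH2:3]N`. Reading across the arrow, we see two hydrogens change owners. C7-H7 breaks and H7-C6 forms. O5-H5 breaks and H5-C3 forms. C7-O5 rises to a double bond, and C6-C3 drops to a single bond. The reacting atoms H7, C7, O5, H5, C3 and C6 form a ring of six atoms at the transition state.

What would one say from the structures alone? The forecaster reasoned that a ring of this kind should let both hydrogens move in one continuous passage with no intermediate. It thought that methanol would give up H7 reluctantly, since the new carbonyl should pay back only once C7-H7 is largely gone. The forecaster argued that the nitrogen lone pair would push electron density onto C6, the very carbon that should take the hydride-like hydrogen, and, probably mistakenly, that the two methyl groups would push the same way (methyl groups on C6 tend instead to push the π electrons toward C3). It reasoned that C3 should be the carbon the nitrogen enriches least, so the proton-like H5 would find a poor landing place too. With the polarity expected to run against both transfers, the barrier was expected to be very costly. Within the single passage the forecaster expected the hydride side to go first, and that on this side the break of C7-H7 would come before the making of H7-C6. The forecaster thought that the overall energy change would be small in size, so the top of the path should sit roughly midway.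

Now we walk the path. Two conventions go on the board at the outset: the level is B3LYP-D3(BJ)/def2-SVP in the gas phase and the energies are given in electronic energy, unless something else is named; a barrier is counted from the complex of the two partners; and the bond orders are of Wiberg's kind, in the IAO basis.

We look at the top of the path and ask where the two hydrogens stand between their old and new partners. There, 40% into the stretch of the path in which the bonds change, the electronic energy at B3LYP-D3(BJ)/def2-SVP in the gas phase stands at 43.5 kcal/mol above the complex of the two partners; H7-C6 is 1.43 Å long (bond order 0.39), H5-C3 is 1.29 Å long (0.52), C7-H7 is 1.29 Å long (0.55), O5-H5 is 1.30 Å long (0.38). The forecast that the hydride side would go first does not hold at this point, where the proton-like H5 is somewhat further along than H7. On the location of the saddle point, the blind forecast that the transition state would be central holds: judged by how far the bond changes have come, the transition state is central.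

How high is the climb? The calculation gives a barrier in electronic energy above the complex of the two partners at B3LYP-D3(BJ)/def2-SVP in the gas phase that comes to 43.5 kcal/mol. A single-point check on the same geometry yields a barrier in electronic energy above the complex of the two partners at ωB97M-V/def2-TZVP//B3LYP-D3(BJ)/def2-SVP in the gas phase that comes to 49.8 kcal/mol. The blind forecast of 50.0 kcal/mol for the barrier in electronic energy above the complex of the two partners at B3LYP-D3(BJ)/def2-SVP in the gas phase was 6.5 kcal/mol too high.

Next we ask how the two new bonds to carbon relate to each other along the way. In the computed bond orders, along the path H5-C3 and H7-C6 change together. As to the sequence on the hydride side, the blind forecast that C7-H7 would change before H7-C6 along the path stays open: the calculation does not settle it. Regarding the number of phases, the forecast that the path would run in one stage holds: along the path the bonds change in one stage.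

Finally we go to the product end and look at the four bonds to hydrogen once again, and at the energy of the pair of products still lying side by side. At that end, 99% into the stretch of the path in which the bonds change, the electronic energy at B3LYP-D3(BJ)/def2-SVP in the gas phase stands at 14.3 kcal/mol above the complex of the two partners; H7-C6 is 1.10 Å long (bond order 0.87), H5-C3 is 1.11 Å long (0.91), C7-H7 is 1.80 Å long (0.07), O5-H5 is 2.03 Å long (0.03).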